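`C[N:3]=[N+:9]=[N-:7].C[C:1]#[C:4]c1ncco1`

One group is all that separates the two reactions: the substituent on N3 of the azide is methyl in `CN=[N+]=[N-]` and allyl in `C=CCN=[N+]=[N-]`. The partner in both is the alkyne `C[C:1]#[C:4]c1ncco1`, with the oxazole ring on C4. The methyl member is drawn as `C[N:3]=[N+:9]=[N-:7].C[C:1]#[C:4]c1ncco1>>C[n:3]1[n:9][n:7][c:4](-c2ncco2)[c:1]1C`, the allyl member as `C=CC[N:3]=[N+:9]=[N-:7].C[C:1]#[C:4]c1ncco1>>C=CC[n:3]1[n:9][n:7][c:4](-c2ncco2)[c:1]1C`.

Two bonds form, N3-C1 and N7-C4, and a ring of five atoms closes in the product. The changed group stands directly on an atom that gains a bond, while N7, at the other end of the azide chain, carries no substituent. Three questions are open. Does the exchange of methyl for allyl touch the barrier? Does it alter N3-C1, the bond at its own atom, or N7-C4, the bond at the opposite end? And does it alter where the step ends?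

The barrier comes up now. The level is ωB97M-V/def2-TZVP//B3LYP-D3(BJ)/def2-SVP in the gas phase and the energies are given in electronic energy, unless something else is named; a barrier is counted from the complex of the two partners. In the calculation, from the methyl member to the allyl member the barrier in electronic energy above the complex of the two partners at ωB97M-V/def2-TZVP//B3LYP-D3(BJ)/def2-SVP in the gas phase goes down by 1.2 kcal/mol, from 24.7 kcal/mol to 23.5 kcal/mol.

With the barriers in hand, the two transition states can be laid side by side, starting from the bond on the atom that carries the changed group. How long is N3-C1 in each, how long is N7-C4, and how evenly do the two change? Bond orders are Wiberg bond orders in the IAO basis, at B3LYP-D3(BJ)/def2-SVP. The two members are about the same in the N3-C1 distance, the N7-C4 distance, the mean share of their change in bond order that the two forming bonds have made and the synchronicity, all at the transition state.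

Inside a single member the two new bonds can also be set against each other. N3-C1 at the transition state of the allyl member, 2.18 Å, is shorter than N7-C4, 2.24 Å. As for how far each bond has come, N3-C1 and N7-C4 are about equally far along at the transition state of the methyl member, and N3-C1 and N7-C4 are about equally far along at the transition state of the allyl member. Where on the path do these saddle points lie? The transition state is early in both members.

The remaining question concerns the product end of the path. The reaction energy in electronic energy between the minima at the two ends of the path at ωB97M-V/def2-TZVP//B3LYP-D3(BJ)/def2-SVP in the gas phase for the methyl member, -73.8 kcal/mol, and that for the allyl member, -74.1 kcal/mol, are about the same.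

The calculation also has a barrier for the methyl member of 21.7 kcal/mol in electronic energy above the complex of the two partners at B3LYP-D3(BJ)/def2-SVP in the gas phase. Beside it stands a barrier for the allyl member of 20.2 kcal/mol in electronic energy above the complex of the two partners at B3LYP-D3(BJ)/def2-SVP in the gas phase.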